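The question: which bonds change in the step `C[C@H:8](Oc1ccccc1)/[CH:6]=[CH:4]\[CH:3]=[CH2:7]>>C/[C:8](Oc1ccccc1)=[CH:6]\[CH:4]=[CH:3]/[CH3:7]`, and how high is its barrier?

The bond to be made is H8-C7 and the bond to be broken is H8-C8. In the reactant H8 stands on C8, which also bears a methyl group, the phenoxy oxygen and the chain carbon C6. From C8 the chain runs through C6, C4 and C3 to the methylene end C7, five carbons, with double bonds drawn between C6 and C4 and between C3 and C7. Across the double bond between C6 and C4, C8 and C3 are drawn cis. So H8 passes from one end of this chain to the other, and no other atom changes its partners.

Valence settles the remaining bonds. C8 gives up a hydrogen, so C8-C6 rises to a double bond. C7 takes on a hydrogen, so C3-C7 drops to a single bond. Between these two ends, C6-C4 drops to a single bond and C4-C3 rises to a double bond. One bond forms, one breaks and four change order, all in the same step.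

The chain of the product is still a diene, with its double bonds now between C8 and C6 and between C4 and C3. C7 has become a methyl group on C3, and the methyl group on C8 stays in place. C8 is a stereocentre in the reactant; in the product it is a doubly bonded carbon bearing the phenoxy oxygen, and the stereocentre is gone. The phenyl ring has no bond among those that change.

No structure was relaxed in a solvent: each number there rests on single points at the gas-phase geometries and is set against the gas phase; energies are electronic, at B3LYP-D3(BJ)/def2-SVP, the barrier counted from the minimum at the reactant end of the path; 0.5 kcal/mol or less counts as about the same. The hydrogen shift from C8 to C7 has a barrier of 30.8 kcal/mol in the gas phase. For acetonitrile, the conductor-like model raises the barrier by 0.7 kcal/mol; SMD raises it by 0.5 kcal/mol: the second counts as about the same as in the gas phase. For toluene, the conductor-like model raises the barrier by 0.4 kcal/mol; SMD leaves it unchanged to the tenth of a kcal/mol: both count as about the same as in the gas phase. Between the two solvents in the conductor-like model the barrier differs by 0.3 kcal/mol, which counts as about the same. By charge is meant the IAO charge. The named atoms as drawn are the hydrogen H8 and the five chain carbons C8, C6, C4, C3 and C7: H8-C7 forms, H8-C8 breaks, C8-C6 and C4-C3 rise to double bonds, and C6-C4 and C3-C7 drop to single bonds. At the transition state the named atoms bear 0.14 e more charge, signs aside, than at the reactant end of the path. Of every 100 steps computed alike whose named atoms bear over 0.10 e more charge, signs aside, at the transition state, acetonitrile in the conductor-like model lowers the barrier in 71, leaves it about the same in 20 and raises it in 9: this step is one of the 9 with the higher barrier; in SMD acetonitrile leaves this step's barrier about the same.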